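`CC1=[CH:4][C@@H:8]2[N:3]=[N:7][C@@:5]1(C)[N:2]=[N:9]2>>Cc1[c:5](C)[n:7][n:3][cH:8][cH:4]1.[N:9]#[N:2]`

`COC1=[CH:4][C@H:8]2[N:3]=[N:7][C@:5]1(C)[N:2]=[N:9]2>>COc1[c:5](C)[n:7][n:3][cH:8][cH:4]1.[N:9]#[N:2]`

Taken from left to right as drawn, the one reaction is a retro-Diels-Alder loss of dinitrogen from the bicyclic adduct of an azine and an alkyne and so is the other.

The methyl member and the methoxy member share one skeleton on the left-hand side: bridgehead carbons C5 and C8, joined by three bridges, namely N2-N9, N3-N7 and a two-carbon bridge that reaches C8 through C4. C5 carries a methyl group in both, and C8 a hydrogen. The right-hand side of each reaction holds two molecules. One is dinitrogen. The other is a six-membered ring with two adjacent nitrogen atoms. In both reactions C5-N2 and N9-C8 break, and the right-hand side has no connection between atoms that is absent on the left. N2-N9 rises to a triple bond, and in the ring C5-N7, C8-N3 and C8-C4 gain double-bond character. The one changed group stands on the unlabelled carbon of the two-carbon bridge, double-bonded to C4 and singly bonded to C5: a methyl group in the methyl member, a methoxy group in the methoxy member. On the left-hand side that carbon is a neighbour of C5, and C8 lies two bonds from it, through C4. On the right-hand side it is the ring atom between C4 and C5, so the group again stands next to C5.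

What is compared throughout is the reaction energy at B3LYP-D3(BJ)/def2-SVP in the gas phase; a difference of 1.0 kcal/mol or less is too close to call; above that, the lower reaction energy is the more negative or less positive one; the four numbers rest on the structures optimised at B3LYP-D3(BJ)/def2-SVP, on which the harmonic frequencies are computed at the same level; both reaction energies are defined alike: the difference between the separate, relaxed molecules of the two sides, with the left-hand side subtracted; zero-point correction means adding, for each molecule, the energy that its harmonic vibrations keep at absolute zero.

In electronic energy the reaction energy of the methyl member is -59.7 kcal/mol and that of the methoxy member -62.1 kcal/mol; the two differ by 2.4 kcal/mol, with the methoxy member the lower.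

The methyl member's reaction energy in the zero-point-corrected energy amounts to -62.1 kcal/mol, the methoxy member's to -64.4 kcal/mol; the difference comes to 2.3 kcal/mol, and the lower value belongs to the methoxy member.

Subtracting the methyl member's reaction energy from the methoxy member's gives the energy of a formal exchange: the methoxy member's reaction forwards, the methyl member's backwards.

As the kind of energy changes, the methyl member's reaction energy shifts by -2.4 kcal/mol, the methoxy member's by -2.3 kcal/mol; the difference between the two changes by 0.1 kcal/mol, from -2.4 kcal/mol to -2.3 kcal/mol.

The count for this class covers 48 pairs built from 35 reactions: 0.1 kcal/mol is the median size of a difference's change, 2.4 kcal/mol that of a reaction energy's shift; in eight pairs out of ten the change is 0.2 kcal/mol or less; 26 pairs can be ranked in electronic energy, and in the zero-point-corrected energy the ranking is unchanged in 25, reversed in none and lost, as too close, in 1; this pair is part of that count.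

If the pair is a new one of this class, take the difference in the zero-point-corrected energy to be its value in electronic energy: within 0.2 kcal/mol of that value eight times out of ten; the ranking is kept in 25 of 26 ranked pairs; the 0.1 kcal/mol of a difference compares with 2.4 kcal/mol for a reaction energy on its own: at least double; whether the harmonic treatment is right in itself, these counts do not say.

This pair's own difference changes by 0.1 kcal/mol between the two settings, within the rule's 0.2 kcal/mol; the ranking is the same both times: the methoxy member lies lower in electronic energy and in the zero-point-corrected energy.

How often such an estimate holds was counted on some computed cases of the class; for further cases it may hold less often.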